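Question: how high is the barrier for the addition of `CC(C#N)=[N+]=[N-]` to `C#CC#N`, and what does that figure depend on?

Start from the structures as drawn. In `C[C:8](C#N)=[N+:5]=[N-:9]`, C8 bears a methyl group and a cyano group and is joined to N5, which carries the formal positive charge; the terminal N9 carries the negative one. In `N#C[C:3]#[CH:6]`, C3 bears a cyano group and C6 bears only a hydrogen. The new bonds are C8-C6 and N9-C3, both made in the same step, and the reacting atoms form a ring of five atoms at the transition state. In the product `C[C@:8]1(C#N)[CH:6]=[C:3](C#N)[N:9]=[N:5]1`, C8 is a ring carbon with four substituents.

The forecaster reasoned that the carbon end of the dipole would be its nucleophilic end and that the hydrogen-bearing alkyne carbon would be the electrophilic one. It reasoned that the cyano group on the dipole should take away some reactivity, and that the cyano group on the alkyne should make up for this. The forecaster assumed that a linear alkyne would cost little to distort. For the reaction energy, the forecaster argued that two pi bonds would be traded for two sigma bonds. It thought that a crowded ring lacking cyclic delocalisation, together with the lost conjugation of the cyano group on the dipole, should limit the energy released.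

Now an energy is needed, and with it a convention: the level is ωB97M-V/def2-TZVP//B3LYP-D3(BJ)/def2-SVP in the gas phase and the energies are given in electronic energy, unless something else is named; a barrier is counted from the separated molecules. For this saddle point the calculation gives a barrier of 14.3 kcal/mol in electronic energy above the separated molecules at ωB97M-V/def2-TZVP//B3LYP-D3(BJ)/def2-SVP in the gas phase. The blind forecast of 17.0 kcal/mol for the barrier in electronic energy above the separated molecules at ωB97M-V/def2-TZVP//B3LYP-D3(BJ)/def2-SVP in the gas phase lies 2.7 kcal/mol over the calculated value. The product side comes out with a reaction energy of -49.9 kcal/mol in electronic energy between the separate, relaxed molecules of the two sides at ωB97M-V/def2-TZVP//B3LYP-D3(BJ)/def2-SVP in the gas phase. On that energy, the blind forecast of -40.0 kcal/mol for the reaction energy in electronic energy between the separate, relaxed molecules of the two sides at ωB97M-V/def2-TZVP//B3LYP-D3(BJ)/def2-SVP in the gas phase lies 9.9 kcal/mol over the calculated value.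

Next, the kind of energy. Going from electronic energy to electronic energy with zero-point energy at B3LYP-D3(BJ)/def2-SVP in the gas phase moves the barrier, counted from the separated molecules, by 0.6 kcal/mol, which counts as about the same. Going from electronic energy to enthalpy at B3LYP-D3(BJ)/def2-SVP in the gas phase moves the barrier, counted from the separated molecules, by 0.1 kcal/mol, which counts as about the same. The free energy is another matter: going from electronic energy to free energy (harmonic, 1 atm) at B3LYP-D3(BJ)/def2-SVP in the gas phase raises the barrier, counted from the separated molecules, by 11.8 kcal/mol. In the treatment of low modes after Grimme, each vibration's entropy lies between that of a harmonic oscillator and that of a free rotor, closer to the rotor the softer the vibration, while zero-point energy and enthalpy stay harmonic. With it, going from electronic energy to free energy (low modes after Grimme, 1 atm) at B3LYP-D3(BJ)/def2-SVP in the gas phase raises the barrier, counted from the separated molecules, by 12.1 kcal/mol. Changing the standard state as well leads to a barrier of 24.4 kcal/mol in free energy (low modes after Grimme, 1 M) above the separated molecules at ωB97M-V/def2-TZVP//B3LYP-D3(BJ)/def2-SVP in the gas phase.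

Then the level of theory: with the saddle point and the minima on both sides kept as optimised at B3LYP-D3(BJ)/def2-SVP, the barrier in electronic energy above the separated molecules in the gas phase comes to 11.4 kcal/mol at B3LYP-D3(BJ)/def2-SVP, 15.9 kcal/mol at B3LYP/6-31G(d), 13.0 kcal/mol at M06-2X/6-31G(d) and 14.3 kcal/mol at ωB97M-V/def2-TZVP. Taken one at a time, set against B3LYP-D3(BJ)/def2-SVP, B3LYP/6-31G(d)//B3LYP-D3(BJ)/def2-SVP raises the barrier, counted from the separated molecules, by 4.5 kcal/mol, both in electronic energy in the gas phase. Likewise, set against B3LYP-D3(BJ)/def2-SVP, M06-2X/6-31G(d)//B3LYP-D3(BJ)/def2-SVP raises the barrier, counted from the separated molecules, by 1.6 kcal/mol, both in electronic energy in the gas phase.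

The media remain. Going from the gas phase to a conductor-like polarizable continuum model of toluene at B3LYP-D3(BJ)/def2-SVP, in electronic energy, moves the barrier, counted from the separated molecules, by 0.2 kcal/mol, which counts as about the same. Going from the gas phase to the SMD (solvation model based on density) continuum model of toluene at B3LYP-D3(BJ)/def2-SVP, in electronic energy, moves the barrier, counted from the separated molecules, by 0.2 kcal/mol, which counts as about the same. Going from the gas phase to a conductor-like polarizable continuum model of acetonitrile at B3LYP-D3(BJ)/def2-SVP, in electronic energy, moves the barrier, counted from the separated molecules, by 0.5 kcal/mol, which counts as about the same. Going from the gas phase to the SMD (solvation model based on density) continuum model of acetonitrile at B3LYP-D3(BJ)/def2-SVP, in electronic energy, lowers the barrier, counted from the separated molecules, by 1.3 kcal/mol.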